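Start with the bonds that form and break, and look at the step itself: `[Pd+:1](<-[P:5](C)(C)C)(<-[P:2](C)(C)C)[C@@H:4](C(=O)OC)[CH2:6]c1ccccc1NC(NNC(c1cc2ccccc2[nH]1)=O)=S>>[PdH+:1]<-1(<-[P:5](C)(C)C)(<-[CH:6](=[CH:4]1C(=O)OC)c1ccccc1NC(=S)NNC(=O)c1cc2ccccc2[nH]1)<-[P:2](C)(C)C` By the drawing, Pd1-H6 forms, and C6-H6 breaks; C6 joins Pd1 as part of the bound alkene. What happens here is the loss of a beta hydrogen from a cationic palladium alkyl to the metal. How do you read the drawing? An arrow shows a ligand atom that lends electrons to the metal, and arrows from neighbouring carbons stand for one side-on hold. The origin of both geometries and energies is OrbMol v2, a neural network potential. What sits on the metal? The ligands on Pd1 at the start include two trimethylphosphine ligands. You also find C4 on Pd1, carrying the ester, with C6 beside it, carrying the aryl ring and its long thiourea-hydrazide arm, which ends in an indole. Is anything missing from the picture? The drawing omits it, but at the start H6 and C6 are already held by Pd1, an agostic contact. The complex is a cation with one charge, computed without a counterion.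

A forecaster was given the structures, the kind of step and a remark on the starting form, and no number. It reasoned that the held agostic start left little to reorganise, that the step was mainly a slide of H6 from C6 onto the metal while C4-C6 tightened toward a double bond, and that the electrophilic cationic metal helped the cleavage, all of which pointed to a low barrier. It judged that the phosphines made the metal rich enough to back-donate into the forming alkene, yet it saw P5 roughly opposite the incoming H6 and counted a hydride facing a phosphine as a costly arrangement that lifted both the saddle point and the final form. It thought the ester on C4 made the alkene a good acceptor and the aryl group on C6 added conjugation, while the ester also weakened the alkyl carbon as a donor and helped the elimination a little. It took the long arm for a spectator, with some crowding that eased as C6 flattened. Reckoning that an agostic alkyl lay slightly below its hydride-alkene isomer, it settled on a low barrier and a mildly uphill step. It placed the saddle point fairly late, with Pd1-H6 almost formed and C6-H6 well stretched.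

Now turn to the calculation. OrbMol v2 approximates ωB97M-V/def2-TZVPD; a small network trained at this level on similar steps corrected its electronic energies. Electronic energies include no zero-point energy, and a hydrogen moves in this step. The measure is gas-phase electronic energy, from the starting form. The step costs a barrier that comes to 4.8 kcal/mol. The path was followed from a single starting conformer. The guess for the barrier, 6.0 kcal/mol, lay 1.2 kcal/mol too high. Counted from the start, the final form is 3.5 kcal/mol higher. On end minus start the forecaster offered 3.0 kcal/mol, which is 0.5 kcal/mol too low. One barrier of the step, forward or back, is near the error of the method.

What does the saddle point look like? C6-H6 passes from 1.18 Å before the step to 1.71 Å in the transition state, and Pd1-H6 passes from 1.58 Å at the transition state to 1.55 Å after the step. The guess of 1.50 Å for C6-H6 in the transition state proved 0.21 Å too short. The guess of 1.62 Å for Pd1-H6 in the transition structure lay 0.04 Å too long. Pd1-C6 is 2.36 Å before the step and 2.28 Å in the transition structure, and before the step Pd1-C4 is 2.05 Å, at the transition state 2.16 Å, after the step 2.27 Å. C4-C6 moves from 1.49 Å through 1.41 Å in the transition state to 1.37 Å. And the phosphines? Pd1-P2 reads 2.30 Å at the transition state, against 2.37 Å before the step and 2.26 Å after the step, and before the step Pd1-P5 is 2.25 Å, at the transition state 2.35 Å, after the step 2.39 Å. At the transition state the angle C4-Pd1-P5 comes to 94°; it is 94° before the step and 90° after the step. Where do the ligands stand on the metal? On Pd1, C4 lies opposite P2 at the start and the former H6 opposite P5 at the end; rearranged forms were not computed. How do the alkene's groups lie? At the end the two groups on the bound alkene stand on opposite sides of the double bond.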